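Groups at the reacting atoms first, read off the drawing: `CCC(=O)[N-:4][N+:7](C)=[CH2:9].Br[C:6]#[CH:3]>>CCC(=O)[N:4]1[N:7](C)[CH2:9][CH:3]=[C:6]1Br`. The step drawn here, read from left to right, is a 1,3-dipolar cycloaddition of an azomethine imine to an alkyne. The first reactant is overall neutral but carries two formal charges: N4 has the negative one and bears a propanoyl group through its carbonyl carbon, while N7, bonded to N4, has the positive one and bears a methyl group. N7 is doubly bonded to C9, a methylene end with two hydrogens and no other substituent. The second reactant is the alkyne, just two carbons joined by a triple bond: C6 bears the bromine, C3 bears a hydrogen. On the right stands one neutral molecule with no formal charges, a five-membered ring containing two adjacent nitrogens. Two bonds are new: C9-C3 joins the methylene end to the hydrogen-bearing alkyne carbon, and N4-C6 joins the acylated nitrogen to the bromine-bearing carbon. C9-N7 drops to a single bond, and C3-C6 is drawn double on the product side. No link between two atoms is gone altogether. The ring runs N4, N7, C9, C3, C6 and closes back on N4, which puts the bromine on a carbon of the ring double bond, directly bonded to N4. The geometries come from B3LYP-D3(BJ)/def2-SVP and stay the same at both levels; reaction energies are differences between the separate, relaxed molecules of the two sides; the comparison is of electronic energies in the gas phase. This step's reaction energy reads -57.5 kcal/mol at B3LYP/def2-SVP and -65.5 kcal/mol at B3LYP-D3(BJ)/def2-SVP: a shift of -8.0 kcal/mol. Over 137 counted steps of this class, the shift has its median at -7.9 kcal/mol; -9.4 kcal/mol to -6.8 kcal/mol holds eight of ten; this step, one of those counted, lies inside that span. With a further step of this class in hand, the reaction energy at B3LYP-D3(BJ)/def2-SVP is estimated as the one at B3LYP/def2-SVP less 7.9 kcal/mol, usually to within 1.5 kcal/mol (how far the span above reaches from its median); the margin is on the shift between the two levels alone, not on how accurate either level is. Worked on this step, -57.5 kcal/mol less 7.9 kcal/mol makes -65.4 kcal/mol, where B3LYP-D3(BJ)/def2-SVP gives -65.5 kcal/mol; 0.1 kcal/mol apart, inside the margin.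

How often such an estimate holds was counted on some computed cases of the class; for further cases it may hold less often.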